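Two bonds have to be made in `F/[CH:5]=[CH:8]/[CH:1]=[CH2:9].Fc1cc(F)cc([CH:2]=[O:4])c1>>Fc1cc(F)cc([C@H:2]2[CH2:9][CH:1]=[CH:8][C@H:5](F)[O:4]2)c1`: C9-C2 and C5-O4. Is that all that changes? Reading the two sides, it is plainly not. C2-O4 drops to a single bond. C9-C1 drops to a single bond, C8-C5 drops to a single bond, and C1-C8 rises to a double bond. The fluorine on C5 and the aryl ring on C2 come through unchanged, and the new ring of the product has six atoms: O4, C2, C9, C1, C8 and C5.

As drawn, from left to right, this step is a hetero-Diels-Alder reaction of a diene with a heterodienophile.

What has to be known before anyone quotes a barrier for this step? A saddle point, to begin with. The calculation locates it at B3LYP-D3(BJ)/def2-SVP in the gas phase, and there the reacting atoms form a ring of six atoms, in the exo shape. The minima on both sides were optimised at that same level, and every other level here is a single point on those geometries. A sceptic now has two questions. Which way does each change of level move the number, and by how much? And what are the barriers themselves?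

One convention comes before any number: unless the sentence names something else, read every energy as electronic energy at B3LYP-D3(BJ)/def2-SVP in the gas phase and every barrier as measured from the separated molecules.

Start with the level that keeps the basis set: in electronic energy in the gas phase, the change from B3LYP-D3(BJ)/def2-SVP to B3LYP/def2-SVP//B3LYP-D3(BJ)/def2-SVP raises the barrier, counted from the separated molecules, by 8.3 kcal/mol. Next comes a second basis set: in electronic energy in the gas phase, the change from B3LYP-D3(BJ)/def2-SVP to B3LYP/6-31G(d)//B3LYP-D3(BJ)/def2-SVP raises the barrier, counted from the separated molecules, by 7.6 kcal/mol (this shift includes the effect of dropping the dispersion correction). Then the third level: in electronic energy in the gas phase, the change from B3LYP-D3(BJ)/def2-SVP to PBE0-D3(BJ)/def2-TZVP//B3LYP-D3(BJ)/def2-SVP moves the barrier, counted from the separated molecules, by 0.2 kcal/mol: the two values count as about the same.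

Now the values, in the same order. The starting point is a barrier of 17.7 kcal/mol at B3LYP-D3(BJ)/def2-SVP in the gas phase, in electronic energy, above the separated molecules. With the basis set kept, the step has a barrier of 26.0 kcal/mol at B3LYP/def2-SVP//B3LYP-D3(BJ)/def2-SVP in the gas phase, in electronic energy, above the separated molecules. The second basis set brings a barrier of 25.3 kcal/mol at B3LYP/6-31G(d)//B3LYP-D3(BJ)/def2-SVP in the gas phase, in electronic energy, above the separated molecules. The third level brings a barrier of 17.9 kcal/mol at PBE0-D3(BJ)/def2-TZVP//B3LYP-D3(BJ)/def2-SVP in the gas phase, in electronic energy, above the separated molecules.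

What about the two ends of the step, the separated molecules and the product? The calculation assigns the step a reaction energy of -31.1 kcal/mol at B3LYP-D3(BJ)/def2-SVP in the gas phase, in electronic energy, between the separate, relaxed molecules of the two sides. Beside it stands a reaction energy of -24.6 kcal/mol at B3LYP/def2-SVP//B3LYP-D3(BJ)/def2-SVP in the gas phase, in electronic energy, between the separate, relaxed molecules of the two sides. Next comes a reaction energy of -24.5 kcal/mol at B3LYP/6-31G(d)//B3LYP-D3(BJ)/def2-SVP in the gas phase, in electronic energy, between the separate, relaxed molecules of the two sides. The list closes with a reaction energy of -35.2 kcal/mol at PBE0-D3(BJ)/def2-TZVP//B3LYP-D3(BJ)/def2-SVP in the gas phase, in electronic energy, between the separate, relaxed molecules of the two sides.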